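Question: for the fragmentation `N[C:5](=[CH2:2])[CH2:7][NH:4][CH3:9]>>[NH:4]=[CH2:9].N[C:5]([CH3:2])=[CH2:7]`, describe the bonds that change and follow them along the computed path up to the transition state and its barrier.

Answer. The reactant `N[C:5](=[CH2:2])[CH2:7][NH:4][CH3:9]` carries an amino group on C5. C5 is drawn with a double bond to the methylene end C2 and a single bond to the methylene C7. C7 is bonded to the secondary amine nitrogen N4, and N4 bears the methyl carbon C9, one of whose hydrogens is H9. The products are `[NH:4]=[CH2:9]` and `N[C:5]([CH3:2])=[CH2:7]`. Reading the two sides against each other gives the list of changes. C2-H9 forms. H9-C9 breaks. C7-N4 breaks, and this cuts the molecule into its two fragments. C9-N4 rises to a double bond, C5-C7 rises to a double bond, and C2-C5 drops to a single bond. The amino group stays on C5 throughout and takes no part in the list. Counting round from H9 through C9, N4, C7, C5 and C2 gives six atoms, so the reacting atoms form a ring of six atoms in the transition state.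

Four things are open. Do the changes run in one stage or in several? Where on the path does the transition state lie? Which of the changing bonds has come further there? How high is the barrier?

Two conventions come in at this point: by bond order is meant the Wiberg bond order in the IAO basis, by charge the IAO charge; the level is B3LYP-D3(BJ)/def2-SVP in the gas phase and the energies are given in electronic energy, unless something else is named; a barrier is counted from the minimum at the reactant end of the path.

On the number of stages, the calculation finds that along the path the bonds change in one stage.

The thing to look at near the reactant end is the distance of H9 from C2 set beside its bond to C9, and the state of the link from C7 to N4. The calculation finds that at 2% of the stretch of the path in which the bonds change the electronic energy at B3LYP-D3(BJ)/def2-SVP in the gas phase is 15.2 kcal/mol above the minimum at the reactant end of the path, with C2-H9 at 1.93 Å (bond order 0.06), H9-C9 at 1.10 Å (0.89), C7-N4 at 1.53 Å (0.97).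

The next place to look is the top of the profile, with the same three bonds in view. How is H9 shared between its two carbons there, and what is left of the link to N4? The calculation finds that at 41% of that stretch the energy is 49.7 kcal/mol, with C2-H9 at 1.24 Å (bond order 0.65), H9-C9 at 1.64 Å (0.29), C7-N4 at 1.76 Å (0.64).

As to its place on the path, the transition state lies at 41% of the stretch of the path in which the bonds change, and judged by how far the bond changes have come, the transition state is central.

How does the hydrogen transfer stand against the cleavage at that point? By the computed bond orders, at the transition state, C2-H9 is further along than C7-N4, and at the transition state, H9-C9 is further along than C7-N4.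

What remains is the height. For the path itself the calculation gives a barrier of 49.7 kcal/mol in electronic energy above the minimum at the reactant end of the path at B3LYP-D3(BJ)/def2-SVP in the gas phase. A single-point energy on the same geometries gives a barrier of 57.1 kcal/mol in electronic energy above the minimum at the reactant end of the path at ωB97M-V/def2-TZVP//B3LYP-D3(BJ)/def2-SVP in the gas phase.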